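What happens to this ring in `c1coc([C:2]2=[CH:9][C:7](=[O:4])[C:6](=[O:1])[O:10]2)n1>>c1coc([C:2]([CH:9]=[C:7]=[O:4])=[O:10])n1.[C-:6]#[O+:1]`, and how high is the barrier?

Begin with the reactant, `[O:4]=[C:7]1[CH:9]=[C:2](c2ncco2)[O:10][C:6]1=[O:1]`, and read it atom by atom. It holds a five-membered ring of four carbons and one oxygen: going round, C2, C9, C7, C6 and O10. C2 carries the oxazole ring, joined through the oxazole carbon that stands between that ring's oxygen and nitrogen, and C2 also bears the ring oxygen O10. A double bond links C2 to C9, and C9 carries one hydrogen. Next comes C7, a ketone carbon with its oxygen O4. Its neighbour C6 has the carbonyl oxygen O1 and is also bonded to O10, so C6 is the carbonyl carbon of a cyclic ester group, standing between the ketone carbon and the ring oxygen.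

Now look at the right-hand side of the arrow. Two molecules stand there, `[O:4]=[C:7]=[CH:9][C:2](=[O:10])c1ncco1` and `[C-:6]#[O+:1]`. The second is carbon monoxide, and its two atoms are C6 and O1, so the ester carbon has to leave the ring with its oxygen. That takes two breaks: O10-C6 breaks, and C6-C7 breaks. No bond forms anywhere, and what remains of the ring is an open chain. O10-C2 rises to a double bond, which turns O10 into a ketone oxygen on C2. C9-C2 drops to a single bond. C7-C9 rises to a double bond, and with O4 still doubly bonded to C7, that end of the chain is a ketene. C6-O1 rises to a triple bond in the departing molecule. The oxazole ring is drawn unchanged on both sides, attached to C2 throughout. Every one of these changes belongs to this single step, which passes through one saddle point, and its height is the number to ask for.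

No structure was relaxed in a solvent: each number there rests on single points at the gas-phase geometries and is set against the gas phase; energies are electronic, at B3LYP-D3(BJ)/def2-SVP, the barrier counted from the minimum at the reactant end of the path; 0.5 kcal/mol or less counts as about the same.

The calculation finds for this ring opening a barrier of 25.4 kcal/mol in the gas phase.

In the conductor-like model acetonitrile raises the barrier by 3.1 kcal/mol and toluene raises it by 1.6 kcal/mol.

In SMD acetonitrile raises the barrier by 4.2 kcal/mol and toluene raises it by 2.5 kcal/mol.

Between the conductor-like model and SMD the barrier differs most for acetonitrile: by 1.1 kcal/mol, SMD's being the higher.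

Charges are IAO charges.

The labelled atoms are the ring atoms C2, C9, C7, C6 and O10 of the reactant and its two carbonyl oxygens O1 and O4; at them O10-C6 and C6-C7 break, O10-C2 and C7-C9 rise to double bonds, C9-C2 drops to a single bond, C6-O1 rises to a triple bond, and O4-C7 is drawn double on both sides.

The labelled atoms bear about as much charge, whatever its sign, at the transition state as at the reactant end of the path.

Of every 100 steps computed alike whose labelled atoms bear about as much charge, signs aside, at the transition state, acetonitrile in the conductor-like model lowers the barrier in 48, leaves it about the same in 35 and raises it in 17: this step is one of the 17 with the higher barrier; in SMD acetonitrile raises this step's barrier.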